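`COC(=O)[C:6](C(=O)OC)=[N+:1]=[N-:2].c1coc([C:7]#[CH:3])n1`

Two ester groups sit on C6, the diazo carbon of `COC(=O)C(=[N+]=[N-])C(=O)OC`, and an oxazole ring sits on C7, the internal alkyne carbon of `[CH:3]#[C:7]c1ncco1`, while C3 at the end of the alkyne bears a hydrogen. The reaction as drawn is `COC(=O)[C:6](C(=O)OC)=[N+:1]=[N-:2].c1coc([C:7]#[CH:3])n1>>COC(=O)[C:6]1(C(=O)OC)[N:1]=[N:2][C:7](c2ncco2)=[CH:3]1`. The step drawn here, read from left to right, is a 1,3-dipolar cycloaddition of a diazo compound to an alkyne. New bonds form at C6-C3 and N2-C7, so a ring of five atoms closes. C6-N1 drops to a single bond, and C3-C7 drops from a triple to a double bond. C6 ends as a saturated ring carbon that still holds both ester groups.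

The forecaster reasoned that the two ester groups would draw charge away from the diazo carbon and leave a sluggish dipole. It thought the oxazole ring would leave the alkyne a weak nucleophile. From that pairing one would expect a reluctant reaction. The forecaster expected an exothermic step with its gain moderated. It assumed that the ester groups would lose their conjugation with C6 and that the new ring would exact a price of its own.

The setting, unless another is named: electronic energy, ωB97M-V/def2-TZVP//B3LYP-D3(BJ)/def2-SVP, the gas phase, with a barrier measured from the separated molecules. The calculation arrives at a 19.0 kcal/mol barrier in electronic energy above the separated molecules at ωB97M-V/def2-TZVP//B3LYP-D3(BJ)/def2-SVP in the gas phase. The blind forecast of 26.0 kcal/mol for the barrier in electronic energy above the separated molecules at ωB97M-V/def2-TZVP//B3LYP-D3(BJ)/def2-SVP in the gas phase came out 7.0 kcal/mol too high.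

Zero-point energy is the vibrational energy that a molecule keeps even at absolute zero. With that term included, the calculation reaches a 19.4 kcal/mol barrier in electronic energy with zero-point energy above the separated molecules at ωB97M-V/def2-TZVP//B3LYP-D3(BJ)/def2-SVP in the gas phase. Enthalpy brings a 19.2 kcal/mol barrier in enthalpy above the separated molecules at ωB97M-V/def2-TZVP//B3LYP-D3(BJ)/def2-SVP in the gas phase. In free energy the saddle point stands at a 30.8 kcal/mol barrier in free energy (harmonic, 1 atm) above the separated molecules at ωB97M-V/def2-TZVP//B3LYP-D3(BJ)/def2-SVP in the gas phase. At B3LYP-D3(BJ)/def2-SVP in the gas phase, free energy (harmonic, 1 atm) in place of electronic energy raises the barrier, counted from the separated molecules, by 11.8 kcal/mol. Treating the low modes after Grimme gives a 32.5 kcal/mol barrier in free energy (low modes after Grimme, 1 atm) above the separated molecules at ωB97M-V/def2-TZVP//B3LYP-D3(BJ)/def2-SVP in the gas phase. Changing the standard state leads to a 28.9 kcal/mol barrier in free energy (harmonic, 1 M) above the separated molecules at ωB97M-V/def2-TZVP//B3LYP-D3(BJ)/def2-SVP in the gas phase and, with the Grimme treatment, to a 30.6 kcal/mol barrier in free energy (low modes after Grimme, 1 M) above the separated molecules at ωB97M-V/def2-TZVP//B3LYP-D3(BJ)/def2-SVP in the gas phase.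

The structures can also stay as they are while the method of the energy changes. With the saddle point and the minima on both sides kept as optimised at B3LYP-D3(BJ)/def2-SVP, the barrier in electronic energy above the separated molecules in the gas phase comes to 15.8 kcal/mol at B3LYP-D3(BJ)/def2-SVP, 21.4 kcal/mol at B3LYP/6-31G(d), 21.6 kcal/mol at M06-2X/def2-TZVP, 17.0 kcal/mol at PBE0-D3(BJ)/def2-TZVP and 19.0 kcal/mol at ωB97M-V/def2-TZVP. Three shifts set these levels against the level of the geometry. Going from B3LYP-D3(BJ)/def2-SVP to B3LYP/6-31G(d)//B3LYP-D3(BJ)/def2-SVP, in electronic energy in the gas phase, raises the barrier, counted from the separated molecules, by 5.6 kcal/mol. Going from B3LYP-D3(BJ)/def2-SVP to M06-2X/def2-TZVP//B3LYP-D3(BJ)/def2-SVP, in electronic energy in the gas phase, raises the barrier, counted from the separated molecules, by 5.8 kcal/mol. Going from B3LYP-D3(BJ)/def2-SVP to PBE0-D3(BJ)/def2-TZVP//B3LYP-D3(BJ)/def2-SVP, in electronic energy in the gas phase, raises the barrier, counted from the separated molecules, by 1.2 kcal/mol.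

The step leads on to the ring product. The path ends with a reaction energy that comes to -35.9 kcal/mol in electronic energy between the minima at the two ends of the path at ωB97M-V/def2-TZVP//B3LYP-D3(BJ)/def2-SVP in the gas phase. The geometry's own level has a reaction energy that comes to -31.1 kcal/mol in electronic energy between the minima at the two ends of the path at B3LYP-D3(BJ)/def2-SVP in the gas phase. The separate molecules show a reaction energy that comes to -45.1 kcal/mol in electronic energy between the separate, relaxed molecules of the two sides at ωB97M-V/def2-TZVP//B3LYP-D3(BJ)/def2-SVP in the gas phase. The blind forecast of -32.0 kcal/mol for the reaction energy in electronic energy between the separate, relaxed molecules of the two sides at ωB97M-V/def2-TZVP//B3LYP-D3(BJ)/def2-SVP in the gas phase came out 13.1 kcal/mol too high.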